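In the step `[H]/N=[C:6](/N)[O:3]/[N:5]=C(/C)N>>[H]/N=[C:6](N)\[N+:5](=C(/C)N)[O-:3]`, which bonds change, and what margin does its barrier call for on a further step of the same kind?

C6-N5 forms and C6-O3 breaks: those are the two bonds this step has to make and unmake. In this step, as in every member of its class, a carbon-nitrogen bond forms and a carbon-oxygen bond breaks; the members are steps that start from one molecule, all from two public data sets and recomputed here. The sorting looks at the changing bonds and at which of them share an atom, at nothing beyond in the molecule; the members hold up to 10 non-hydrogen atoms.

Let us read the reactant along its chain. It is a neutral open-chain molecule, and its centre runs from C6 through O3 to N5, then on to a carbon joined to N5 by a double bond. C6 has three partners: an imino group by a double bond, an amino group by a single bond, and O3 by a single bond. O3 has two neighbours, C6 and N5, and no formal charge. N5 also has two neighbours, O3 and that doubly bonded carbon, and no formal charge. That carbon carries a methyl group and a second amino group. The carbon C6 is therefore attached to one end of the link between O3 and N5, and the reaction passes it along that link to the other end. In the product, C6-N5 is the new bond. N5 now has three neighbours and bears a formal positive charge, and O3, with N5 as its one neighbour, bears a formal negative charge.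

In this class one molecule passes through the saddle point; level, geometries and harmonic frequencies: B3LYP-D3(BJ)/def2-SVP, gas phase; both barriers count from the minimum at the reactant end of the path. Zero-point energy is what a molecule's vibrations keep at absolute zero; a barrier takes in its change from starting point to saddle point. This step's barrier goes from 56.3 kcal/mol in electronic energy to 54.6 kcal/mol with zero-point energy: by -1.7 kcal/mol. Among 111 steps of this class the correction runs from -2.2 kcal/mol to -1.4 kcal/mol in four cases of five, with -1.9 kcal/mol as its median; the step told here lies inside that range. With 1.9 kcal/mol taken off, the electronic barrier met the barrier with zero-point energy within 0.5 kcal/mol in at least four of five counted steps; the same serves for a further step of the class. 56.3 kcal/mol less 1.9 kcal/mol leaves 54.4 kcal/mol; computed: 54.6 kcal/mol; the gap, 0.2 kcal/mol, lies inside the margin.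

How often such an estimate holds was counted on some computed cases of the class; for further cases it may hold less often.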